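`CCC[C:4](CCC)=[C:5]=O.C[C:1]#[CH:8]`

Which bonds have to be made and broken between C4, C5, C1 and C8 here: `CCC[C:4](CCC)=[C:5]=O.C[C:1]#[CH:8]>>CCC[C:4]1(CCC)[C:5](=O)[C:1](C)=[CH:8]1`? As drawn, from left to right, this step is a [2+2] cycloaddition of a ketene with an alkyne to a cyclobutenone.

Start with the two molecules on the left. The ketene is `CCC[C:4](CCC)=[C:5]=O`. Its C4 carries two propyl groups and a double bond to C5, and C5 carries that double bond to C4 and a double bond to oxygen, with nothing else attached. What about the alkyne? It is `C[C:1]#[CH:8]`, propyne, and its triple bond joins C1 to C8. C1 carries a methyl group; C8 carries one hydrogen.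

Now the bonds. Two bonds form: C4-C8 and C5-C1. Look at what they pair: the carbon with the two propyl groups meets the carbon with the hydrogen, and the carbon with the oxygen meets the carbon with the methyl group. Does any bond break outright? None does. C4-C5 drops to a single bond, and C1-C8 goes from triple to double. The carbon-oxygen double bond on C5 stands unchanged as drawn, and so do the propyl groups and the methyl group.

What is new in the product, `CCC[C:4]1(CCC)[C:5](=O)[C:1](C)=[CH:8]1`? It has a four-membered ring of C4, C5, C1 and C8, closed by the two new bonds. C4 now bears both propyl groups and no multiple bond; C5 is a ring carbonyl carbon; the double bond of the ring lies between C1, with its methyl group, and C8, with its hydrogen.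

Counted from the separated molecules: electronic energies, gas phase, geometries from B3LYP-D3(BJ)/def2-SVP throughout. The barrier of this step: 24.8 kcal/mol at B3LYP-D3(BJ)/def2-SVP; 27.8 kcal/mol at B3LYP-D3(BJ)/def2-TZVP; the move, +3.0 kcal/mol. That move has a median of +2.9 kcal/mol in its class (70 steps computed alike) and runs from +2.0 kcal/mol to +3.8 kcal/mol in eight of ten: this step lies inside that span. The barrier at B3LYP-D3(BJ)/def2-SVP with the class's median added came within 0.9 kcal/mol of the barrier at B3LYP-D3(BJ)/def2-TZVP in eight of ten or more of these steps: allow for as much on a next step of the class. This step's own sum, 27.7 kcal/mol, misses its barrier at B3LYP-D3(BJ)/def2-TZVP by 0.1 kcal/mol: within the allowance; with nothing added the two barriers lie 3.0 kcal/mol apart; this step is one of the 70 steps counted.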